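A: Start from the drawing, `C[Si](C)(C)O[C:4]([CH2:5][O:3][CH:6]=[CH2:7])=[CH2:9]`. O3 links a vinyl group, C6 and C7, to the methylene C5. C5 hangs on C4, and C4 carries the trimethylsiloxy group and a terminal methylene, C9.

B: And the product?

A: `C[Si](C)(C)O[C:4](=[CH2:5])[CH2:9][CH2:7][CH:6]=[O:3]`. C7-C9 forms and O3-C5 breaks. C6-O3 rises to a double bond, so an aldehyde appears at C6. C5-C4 rises to a double bond, C7-C6 drops to a single bond, and C4-C9 drops to a single bond. The siloxy group stays on C4 throughout.

B: What shape do the reacting atoms take at the saddle point?

A: A ring of six atoms, a boat.

B: What would one say from the structures alone?

A: The forecaster reasoned that the siloxy group on C4 would feed electron density into the allyl part. It thought that this should loosen the bond from oxygen to the methylene carbon and take something off the barrier. The forecaster judged the carbon-oxygen bond weak and polarizable, so it expected the cleavage to run ahead of the carbon-carbon closure. The whole event was still expected to be a single one, with the new bonds roughly midway at the top. The forecaster argued that the boat should cost extra against a chair, and it expected the donor help to offset part of that.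

B: Then two conventions.

A: On energies, unless something else is named, an energy here is an electronic energy at B3LYP-D3(BJ)/def2-SVP in the gas phase, and a barrier is counted from the minimum at the reactant end of the path. On bonding, by bond order is meant the Wiberg bond order in the IAO basis.

B: Where is the top of the path, and how do the two sigma bonds stand there?

A: Look at the gap between the two methylene ends and at the stretched ether bond: 39% into the stretch of the path in which the bonds change, the electronic energy at B3LYP-D3(BJ)/def2-SVP in the gas phase stands at 31.8 kcal/mol above the minimum at the reactant end of the path; C7-C9 is 2.44 Å long (bond order 0.28), O3-C5 is 1.95 Å long (0.42).

B: So that point is the saddle point itself?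

A: Yes, the transition state lies at 39% of the stretch of the path in which the bonds change. On the position, the blind forecast that the transition state would be central holds: judged by how far the bond changes have come, the transition state is central.

B: Which of the two bonds is further on there?

A: In the optimised structure, at the transition state, O3-C5 is further along than C7-C9. The blind forecast that O3-C5 would change before C7-C9 along the path holds: along the path O3-C5 changes before C7-C9.

B: Is there any pause between the two changes?

A: As to the course of the path, the forecast that the path would run in one stage holds: along the path the bonds change in one stage.

B: Now the height.

A: The calculation finds a 31.8 kcal/mol barrier in electronic energy above the minimum at the reactant end of the path at B3LYP-D3(BJ)/def2-SVP in the gas phase. A single-point energy on the same geometry yields a 37.2 kcal/mol barrier in electronic energy above the minimum at the reactant end of the path at ωB97M-V/def2-TZVP//B3LYP-D3(BJ)/def2-SVP in the gas phase.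

B: And the estimate?

A: For the number, the blind forecast of 30.0 kcal/mol for the barrier in electronic energy above the minimum at the reactant end of the path at B3LYP-D3(BJ)/def2-SVP in the gas phase was 1.8 kcal/mol too low, which counts as a hit.

B: What remains to look at near the product end?

A: The new carbon-carbon bond and the distance from O3 to its former partner: 96% into the stretch of the path in which the bonds change, the electronic energy at B3LYP-D3(BJ)/def2-SVP in the gas phase stands at 1.6 kcal/mol above the minimum at the reactant end of the path; C7-C9 is 1.72 Å long (bond order 0.89), O3-C5 is 2.43 Å long (0.04).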